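Let us put the molecule on the board: `COc1cccc([C:5]([CH2:6][O:1][CH:8]=[CH2:7])=[CH2:9])c1`. C5 carries the aryl ring, and a methoxy group sits on that ring, meta to C5. C5 also holds the methylene end C9 by a double bond and the methylene C6 by a single bond. C6 is bonded to the ether oxygen O1, and O1 to the vinyl group, C8 and then its methylene end C7. Among the reacting atoms, C5 alone bears a group other than hydrogen.

We write the change as drawn: `COc1cccc([C:5]([CH2:6][O:1][CH:8]=[CH2:7])=[CH2:9])c1>>COc1cccc([C:5](=[CH2:6])[CH2:9][CH2:7][CH:8]=[O:1])c1`. C7-C9 forms and O1-C6 breaks. C8-O1 rises to a double bond, and C6-C5 rises to a double bond as well. C7-C8 and C5-C9 each drop to a single bond. We land on `[CH2:6]=[C:5]([CH2:9][CH2:7][CH:8]=[O:1])c1cccc(OC)c1`, an aldehyde. Going round, O1, C6, C5, C9, C7 and C8 make up a ring of six atoms at the transition state.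

Two paths carry out this same change, and they go by the names boat and chair. At the saddle point of the one, those six atoms lie roughly as in the boat form of cyclohexane; at the saddle point of the other, they lie roughly as in its chair form.

What would someone holding only the structures say? The forecaster reasoned that the chair would stagger the two three-atom fragments. It reasoned that the boat would eclipse them and bring repulsion between the middle atoms C5 and C8. The forecaster argued that the aryl group at C5 would stay conjugated in both shapes, and it thought the methoxy group too remote to tell them apart. The forecaster expected that the chair path would have the lower barrier, and it guessed a size for the gap.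

Now we need energies. Unless something else is named, an energy here is an electronic energy at ωB97M-V/def2-TZVP on geometries from B3LYP-D3(BJ)/def2-SVP in the gas phase and a barrier is counted from the reactant at its lowest located minimum. On the order of the two paths, the blind forecast that the chair path would have the lower barrier holds: the barrier in electronic energy above the reactant at its lowest located minimum at ωB97M-V/def2-TZVP//B3LYP-D3(BJ)/def2-SVP in the gas phase on the boat path, 35.1 kcal/mol, is higher than that on the chair path, 31.0 kcal/mol. The blind forecast of 5.0 kcal/mol for the gap by which the chair path would lie below the other, both barriers taken in electronic energy above the reactant at its lowest located minimum at ωB97M-V/def2-TZVP//B3LYP-D3(BJ)/def2-SVP in the gas phase, came out 0.9 kcal/mol too large, which counts as a hit.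

Reading the two barriers against each other, the barrier in electronic energy above the reactant at its lowest located minimum at ωB97M-V/def2-TZVP//B3LYP-D3(BJ)/def2-SVP in the gas phase of the chair path lies 4.1 kcal/mol below that of the boat path. The chair path is favoured over the boat path, of the paths computed. Both paths run to the same product, and for the far end of the reaction, the reaction energy in electronic energy between the reactant and the product, each at its lowest located minimum at ωB97M-V/def2-TZVP//B3LYP-D3(BJ)/def2-SVP in the gas phase on the boat path, -18.8 kcal/mol, and that on the chair path, -18.8 kcal/mol, are about the same.

How do the two saddle points differ? We fix our terms before we walk up to them: charges are IAO charges and bond orders are Wiberg bond orders in the IAO basis, at B3LYP-D3(BJ)/def2-SVP. The boat saddle point shows 2.38 Å for C7-C9 and 1.95 Å for O1-C6 at the boat transition state. Reading those two distances, at the boat transition state, O1-C6 is further along than C7-C9. The chair saddle point shows 2.32 Å for C7-C9 and 1.90 Å for O1-C6 at the chair transition state. Here too, at the chair transition state, O1-C6 is further along than C7-C9. As for the place of the saddle point on each path, the transition state is central in both paths.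

Now we set the two geometries side by side, one bond at a time. For the new bond, C7-C9 at the boat transition state, 2.38 Å, is longer than that bond at the chair transition state, 2.32 Å. O1-C6 at the chair transition state, 1.90 Å, is shorter than that bond at the boat transition state, 1.95 Å.

The charges come next. The two paths are about the same in the charge on O1, the charge on C6 and the charge on C9, all at the transition state. The atom left to look at is the vinyl end of the ring: the boat path shows C7 with a charge of -0.33 e at the boat transition state, and the chair path shows C7 with a charge of -0.31 e at the chair transition state.

Finally, we look at the two barriers once more: the barrier in electronic energy above the reactant at its lowest located minimum at B3LYP-D3(BJ)/def2-SVP in the gas phase on the boat path, 29.4 kcal/mol, is higher than that on the chair path, 26.4 kcal/mol.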